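`C=[CH:5][N:4](C)/[N:3]=[CH:6]\C`

Notes to self, vinyl transfer between two nitrogens. In the reactant, N4 carries a methyl group and a vinyl group, attached through C5. Its neighbour N3 is doubly bonded to C6, and C6 bears a methyl group. The whole step as drawn is `C=[CH:5][N:4](C)/[N:3]=[CH:6]\C>>C=[CH:5]/[N+:3](=[CH:6]/C)[N-:4]C`. Comparing the two sides, the vinyl group has moved from N4 to N3, and the methyl group on N4 stays where it was. So the new bond C5-N3 forms and N4-C5 breaks in the same step. The reactant side is drawn with no formal charges. The product side has a plus on N3 and a minus on N4.

The saddle point and the minima on both sides were optimised at B3LYP-D3(BJ)/def2-SVP. Every other level here is a single point on those structures. Open questions for later me: how high is this barrier, how far does the number differ from level to level, and where does the product end lie? The level is B3LYP-D3(BJ)/def2-SVP in the gas phase and the energies are given in electronic energy, unless something else is named; a barrier is counted from the minimum at the reactant end of the path.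

Shifts come before the barriers, one level at a time. Keeping the basis set of the optimisation, in electronic energy in the gas phase, the change from B3LYP-D3(BJ)/def2-SVP to B3LYP/def2-SVP//B3LYP-D3(BJ)/def2-SVP lowers the barrier, counted from the minimum at the reactant end of the path, by 1.5 kcal/mol. With a new functional and a new basis set at once, in electronic energy in the gas phase, the change from B3LYP-D3(BJ)/def2-SVP to M06-2X/def2-TZVP//B3LYP-D3(BJ)/def2-SVP raises the barrier, counted from the minimum at the reactant end of the path, by 1.2 kcal/mol. With another functional on that same new basis set, in electronic energy in the gas phase, the change from B3LYP-D3(BJ)/def2-SVP to ωB97M-V/def2-TZVP//B3LYP-D3(BJ)/def2-SVP raises the barrier, counted from the minimum at the reactant end of the path, by 1.8 kcal/mol.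

Now the heights themselves, in the same order, opening with the level of the optimisation. The vinyl transfer has a barrier in electronic energy above the minimum at the reactant end of the path at B3LYP-D3(BJ)/def2-SVP in the gas phase that comes to 72.3 kcal/mol. Next in line, the same saddle point has a barrier in electronic energy above the minimum at the reactant end of the path at B3LYP/def2-SVP//B3LYP-D3(BJ)/def2-SVP in the gas phase that comes to 70.8 kcal/mol. Then comes a barrier in electronic energy above the minimum at the reactant end of the path at M06-2X/def2-TZVP//B3LYP-D3(BJ)/def2-SVP in the gas phase that comes to 73.5 kcal/mol. The last of the four is a barrier in electronic energy above the minimum at the reactant end of the path at ωB97M-V/def2-TZVP//B3LYP-D3(BJ)/def2-SVP in the gas phase that comes to 74.1 kcal/mol.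

That leaves the product end, the structure with the two formal charges. Going from `C=CN(C)/N=C\C` to `C=C/[N+](=C/C)[N-]C`, the step has a reaction energy of 25.2 kcal/mol in electronic energy between the minima at the two ends of the path at B3LYP-D3(BJ)/def2-SVP in the gas phase. Next in line stands a reaction energy of 24.4 kcal/mol in electronic energy between the minima at the two ends of the path at B3LYP/def2-SVP//B3LYP-D3(BJ)/def2-SVP in the gas phase. Then comes a reaction energy of 27.5 kcal/mol in electronic energy between the minima at the two ends of the path at M06-2X/def2-TZVP//B3LYP-D3(BJ)/def2-SVP in the gas phase. The last of the four is a reaction energy of 28.0 kcal/mol in electronic energy between the minima at the two ends of the path at ωB97M-V/def2-TZVP//B3LYP-D3(BJ)/def2-SVP in the gas phase.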